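`CCCc1c([C:1](CCC)=[O:6])nnc2nccn12.[RuH:5]<-1<-2<-3<-4<-5<-6([O]CC[NH:4]6C)<-[cH]6[c]1([cH]5[cH]4[c]2(C)[cH]63)C(C)C`

Next to the metal Ru5 sit H5, the nitrogen N4 with H4 and a methyl group, an oxygen joined through a two-carbon chain to N4, and an aromatic ring carrying methyl and isopropyl groups. We write the whole step on the board: `CCCc1c([C:1](CCC)=[O:6])nnc2nccn12.[RuH:5]<-1<-2<-3<-4<-5<-6([O]CC[NH:4]6C)<-[cH]6[c]1([cH]5[cH]4[c]2(C)[cH]63)C(C)C>>CCCc1c([C@H:1](CCC)[OH:6])nnc2nccn12.[Ru:5]<-1<-2<-3<-4<-56(<-[cH]7[c]5([cH]4[cH]1[c]3([cH]72)C(C)C)C)[O]CC[N:4]6C`. The partner is a ketone: C1 carries O6, a propyl group and a triazine ring fused to an imidazole ring, and the triazine bears another propyl group. What happens here is the reduction of a carbonyl group by a ruthenium hydride and the amine bound beside it. At the start Ru5 bears cymene and an amino alkoxide. A neural network potential named OrbMol v2 supplied both geometries and energies. Arrows mark ligand atoms that lend electrons to the metal, and neighbouring carbons with arrows are held side-on as one unit. As drawn, C1-H5 and O6-H4 form while Ru5-H5 and N4-H4 break. In the final drawing C1 holds the former H5, O6 holds the former H4 as an alcohol group, and N4 keeps Ru5 and its methyl group.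

The drawing leaves us three questions. Do the partners lie apart or together at the two ends? Which way round does the ketone meet the metal complex? Do H5 and H4 make one continuous journey, or does an intermediate separate them? At the start and at the end the two drawn molecules form a single complex. The aromatic ring on C1 faces the ring ligand of Ru5, and the opposite arrangement was not computed. The path runs through to the alcohol, and it is less sure that no ion pair, with the hydride alone moved, lies on the way behind a saddle point of its own.

Now we turn to the shape. No bond lengths are given for the start and the end, as too few were checked. We take H5 first: Ru5-H5 measures 1.78 Å at the saddle, and C1-H5 is 1.43 Å at the saddle point. H4 comes next: N4-H4 comes to 1.04 Å at the transition state, and O6-H4 is 1.67 Å at the saddle point. At this saddle point the hydride is the atom on the move, and the proton stays on nitrogen. Around these two hydrogens, at the transition state O6-C1 measures 1.27 Å, and Ru5-N4 measures 2.15 Å in the transition structure. We finish the geometry with the angles: the angle Ru5-H5-C1 is 148° in the transition structure, and the angle N4-H4-O6 is 165° at the saddle.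

We come to the energies. OrbMol v2 was fitted to ωB97M-V/def2-TZVPD, and a small network trained at this level on similar steps corrected its electronic energies. Electronic energies include no zero-point energy, while a hydrogen moves in this step. Gas-phase electronic energy is meant, counted from the first minimum. Climbing to the saddle point takes an activation barrier of 11.8 kcal/mol. A single arrangement and conformer of the partners was followed, and a lower one is not ruled out. The step ends 3.2 kcal/mol below its start. From the alcohol complex we then count an activation barrier of 15.0 kcal/mol for the way back.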